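`C[C@@H:1](c1cc(C(F)(F)F)nc2c(C(F)(F)F)cccc12)[C@H:6]1[NH:4][CH2:7][CH2:5][CH2:3][CH2:8]1`

A benzene ring and a pyridine ring share an edge in a quinoline. A saturated piperidine ring hangs from the pyridine ring through C1, on the carbon across from the ring nitrogen. C1 carries a methyl group and a hydrogen, and it is bonded to C6 of the piperidine. One trifluoromethyl group sits on the pyridine ring beside its nitrogen. Another sits on the benzene ring, on the carbon next to the fusion. I draw it: `C[C@@H:1](c1cc(C(F)(F)F)nc2c(C(F)(F)F)cccc12)[C@H:6]1[NH:4][CH2:7][CH2:5][CH2:3][CH2:8]1`. OrbMol v2, a neural network potential, gave the numbers. I look at the moving part, C6-C8-C3-C5-C7-N4. It is one ring of single bonds. The step is a piperidine ring leaving its chair. C6 carries the whole aromatic arm through C1. N4 sits beside C6 and carries H4. C8, C3, C5 and C7 carry hydrogens only. The drawing leaves me with questions. Which way do C1 and H4 point at the start? Where does the ring go? How far does it pucker? Does N4 change shape on the way? I take them in turn. The chair is the one in which C1 on C6 is equatorial and H4 on N4 is axial. From the chair the ring goes over to a twist-boat. The ring's puckering amplitude moves from 0.55 Å through 0.56 Å at the top to 0.76 Å. The total of the bond angles around N4 moves from about 330° through 329° at the top to about 330°. Now I turn to the energies. Barriers start at the first minimum and are given as gas-phase electronic energy, unless said otherwise. I read a 10.3 kcal/mol barrier in electronic energy and a free energy barrier of 10.3 kcal/mol (298 K, Grimme). Only one starting conformer was followed. The step ends 4.7 kcal/mol above its start in electronic energy. In free energy the end lies at 4.6 kcal/mol against the start. The potential was trained on ωB97M-V/def2-TZVPD. I also note 5.6 kcal/mol in electronic energy for the reverse step. This is the first leg of a ring inversion; the way on to the other chair was not computed.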